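`CCC[N:5]([C:6](C)=[O:9])[Si:2](C)(C)C>>CCC/[N:5]=[C:6](\C)[O:9][Si:2](C)(C)C`

`C[C:6](=[O:9])[N:5](C(F)(F)F)[Si:2](C)(C)C>>C/[C:6]([O:9][Si:2](C)(C)C)=[N:5]\C(F)(F)F`

The two reactions shown share their class: either one, taken from left to right as drawn, is a 1,3-shift of a silyl group from nitrogen to oxygen.

Same in both: the four atoms whose bonds change, Si2, N5, C6 and O9, plus the methyl groups on Si2 and the methyl group on C6. Left-hand side of each reaction: an amide, with N5 bonded to Si2, to C6 and to one further group, and with C6 double-bonded to O9. Right-hand side of each: an isomer of that amide, with the trimethylsilyl group on O9. What's new on the right is Si2-O9, and Si2-N5 is gone. N5-C6 rises to a double bond, and C6-O9 drops to a single bond.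

The one thing that differs is the group on N5. In the propyl member it's a chain of three carbons; in the trifluoromethyl member it's a single carbon carrying three fluorine atoms. Either way, that group sits directly on N5, an atom whose bonds change, on both sides of the arrow. On the left, N5 is the only atom between this group and Si2. On the right, three atoms stand between them: N5, C6 and O9.

Lower means more negative or less positive, and a lower member is named only where the two differ by more than 1.0 kcal/mol; the level B3LYP-D3(BJ)/def2-SVP and the gas phase are common to the four reaction energies; the structures of reactants and products were optimised once, at B3LYP-D3(BJ)/def2-SVP, and their harmonic frequencies come from that level too; both reaction energies are defined alike: the difference between the reactant and the product, each at its lowest located minimum, with the left-hand side subtracted; the zero-point-corrected energy of a molecule is its electronic energy together with what its harmonic vibrations hold at absolute zero.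

The reaction energies in electronic energy are 4.5 kcal/mol (the propyl member) and -1.5 kcal/mol (the trifluoromethyl member); the difference comes to 6.0 kcal/mol, and the lower value belongs to the trifluoromethyl member.

The propyl member's reaction energy in the zero-point-corrected energy amounts to 3.5 kcal/mol, the trifluoromethyl member's to -2.0 kcal/mol: the trifluoromethyl member is lower in reaction energy by 5.5 kcal/mol.

Subtracting the propyl member's reaction energy from the trifluoromethyl member's gives the energy of a formal exchange: the trifluoromethyl member's reaction forwards, the propyl member's backwards.

Between electronic energy and the zero-point-corrected energy the shifts in reaction energy are -1.0 kcal/mol for the propyl member, -0.5 kcal/mol for the trifluoromethyl member; with its sign, the difference is -6.0 kcal/mol before and -5.5 kcal/mol after the change, 0.5 kcal/mol apart.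

From 160 reactions of this class 216 pairs were formed and counted: this change of the kind of energy shifts a reaction energy by 0.4 kcal/mol and the difference within a pair by 0.2 kcal/mol, median sizes; in eight pairs out of ten the difference changes by at most 0.3 kcal/mol; for the 95 pairs that can be ranked in electronic energy, the ranking in the zero-point-corrected energy is the same in 87, reversed in none and too close to call in 8; this pair was itself counted.

In the case of one more pair from this class, the difference in electronic energy is kept as the estimate in the zero-point-corrected energy, with 0.3 kcal/mol either way covering eight cases out of ten; the lower member stays the lower in 87 of 95 pairs that can be ranked; one reaction energy alone shifts by 0.4 kcal/mol in the median, at least double the 0.2 kcal/mol of a difference; the accuracy of the harmonic treatment is not what these counts test.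

Carried over unchanged, this pair's difference would be off by 0.5 kcal/mol, outside the 0.3 kcal/mol allowed; the ranking is the same both times: the trifluoromethyl member lies lower in electronic energy and in the zero-point-corrected energy.

How often such an estimate holds was counted on some computed cases of the class; for further cases it may hold less often.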